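`CO/[C:6]([CH:4]=[CH2:10])=[CH:1]/[CH:7]=[CH:8]\[CH3:3]>>CO[C:6](=[CH:4]/[CH3:10])/[CH:1]=[CH:7]\[CH:8]=[CH2:3]`

`CC/[C:6]([CH:4]=[CH2:10])=[CH:1]/[CH:7]=[CH:8]\[CH3:3]>>CC[C:6](=[CH:4]/[CH3:10])/[CH:1]=[CH:7]\[CH:8]=[CH2:3]`

Read from left to right, both reactions drawn here are of one class: each is a [1,7]-sigmatropic hydrogen shift.

In the methoxy member and the ethyl member alike, the carbon skeleton is an open chain of seven atoms, running C10, C4, C6, C1, C7, C8, C3, with conjugated double bonds at C4-C10, C1-C6 and C8-C7, a methylene end at C10 and a methyl end at C3. In both, the H3-C3 bond breaks and the H3-C10 bond forms, carrying H3 from the methyl end to the methylene end. In the same step, C4-C10, C1-C6 and C8-C7 each drop to a single bond, and C6-C4, C7-C1 and C3-C8 each rise to a double bond. The one change is the group on C6: a methoxy group in the methoxy member, an ethyl group in the ethyl member. Neither bond to H3 touches C6, which stands two bonds from C10 and four from C3. Each product is again an open-chain triene, now with a methyl end at C10, a methylene end at C3 and the group still on C6.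

Each structure is optimised at B3LYP-D3(BJ)/def2-SVP, and the harmonic frequencies are computed on it at the same level; the numbers compared are barriers at B3LYP-D3(BJ)/def2-SVP in the gas phase; at 1.0 kcal/mol or less a gap counts as too close to call; either member's barrier starts from the reactant at its lowest located minimum; 298.15 K and 1 atm, ideal gas, are the conditions of the free energies.

The methoxy member's barrier stands at 25.4 kcal/mol and the ethyl member's at 22.9 kcal/mol in electronic energy; the gap is 2.5 kcal/mol, and the lower barrier is the ethyl member's.

In free energy, the methoxy member has a barrier of 24.7 kcal/mol and the ethyl member one of 22.0 kcal/mol: the two lie 2.7 kcal/mol apart, and the ethyl member has the lower barrier.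

From electronic energy to free energy the methoxy member's barrier moves by -0.7 kcal/mol and the ethyl member's by -0.9 kcal/mol; taken as the ethyl member's barrier less the methoxy member's, the gap is -2.5 kcal/mol in electronic energy and -2.7 kcal/mol in free energy, a move of 0.2 kcal/mol.

Across 164 counted pairs of 66 reactions in this class, a barrier's move has a median size of 0.7 kcal/mol, a gap's move one of 0.3 kcal/mol, and eight of ten gaps move by no more than 0.7 kcal/mol; where the gap is called in electronic energy, in 102 pairs, the order holds in free energy in 79, turns in none and is too close to call in 23; the count takes in this pair too.

When a further pair of the class is taken up, the estimate of the gap in free energy is the gap in electronic energy, to within 0.7 kcal/mol in eight cases of ten; against a gap's 0.3 kcal/mol, a barrier's own median move is 0.7 kcal/mol: twice as much or more; these numbers are on the change of the kind of energy alone, not on how true the harmonic treatment is.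

With 0.2 kcal/mol, the move of this pair's gap lies within the allowance of 0.7 kcal/mol; the pair's order holds: the ethyl member has the lower barrier in electronic energy and in free energy.

How often such an estimate holds was counted on some computed cases of the class; for further cases it may hold less often.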